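The reactant `C=[CH:9][C:6](=[O:7])[CH:3]=[C:2](N)N` carries a vinyl group on the carbonyl carbon C6, bonded through C9. On the other side of C6 stands C3, drawn with a double bond to C2, and C2 bears two amino groups. O7 is the carbonyl oxygen. The product `C=[CH:9][C:2](N)(N)[CH:3]=[C:6]=[O:7]` has the same vinyl group on C2, beside the two amino groups.

Which bonds must change? C6-C9 breaks and C2-C9 forms. The vinyl carbon moves across C3 from one end of a chain of three carbons to the other. C2-C3 drops to a single bond and C6-C3 rises to a double bond. The reacting carbons C2, C3, C6 and C9 make a ring of four atoms at the transition state.

What would one expect from the structures alone? The forecaster reasoned that the two amino groups push electron density through C3 toward the carbonyl group, so that the departure of the vinyl carbon from C6 should be assisted. It thought that C2 would have to pyramidalize and give up its conjugation with both amino groups to take the new bond. The forecaster concluded that the breaking should therefore come before the forming. The forecaster judged a shift of a carbon across three atoms to be electronically disfavoured, and it expected the change from a conjugated ketone to a ketene to cost energy. It expected the barrier to exceed that of ordinary sigmatropic rearrangements for these reasons. The forecaster inferred that a step costing energy should have a late transition state, like the ketene. It pictured no intermediate, so the path should run in a single stage.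

Two conventions are needed to follow the path. For the energies, the level is B3LYP-D3(BJ)/def2-SVP in the gas phase and the energies are given in electronic energy, unless something else is named; a barrier is counted from the minimum at the reactant end of the path. For the bonds, by bond order is meant the Wiberg bond order in the IAO basis.

Where do the atoms stand near the start of the stretch? The things to look at are the distance from C9 to each of its two partners and the energy: at 5% of the stretch of the path in which the bonds change the electronic energy at B3LYP-D3(BJ)/def2-SVP in the gas phase is 39.0 kcal/mol above the minimum at the reactant end of the path, with C2-C9 at 2.43 Å (bond order 0.03), C6-C9 at 1.60 Å (0.89).

The next place to look is the middle of the stretch, again at the two bonds to C9. There, at 50% of that stretch the energy is 62.3 kcal/mol, with C2-C9 at 2.03 Å (bond order 0.41), C6-C9 at 1.93 Å (0.45).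

How high is the top? The calculation gives a barrier in electronic energy above the minimum at the reactant end of the path at B3LYP-D3(BJ)/def2-SVP in the gas phase that comes to 62.4 kcal/mol. With the second functional on the same geometries it gives a barrier in electronic energy above the minimum at the reactant end of the path at ωB97M-V/def2-TZVP//B3LYP-D3(BJ)/def2-SVP in the gas phase that comes to 64.0 kcal/mol. On the height: the blind forecast of 39.0 kcal/mol for the barrier in electronic energy above the minimum at the reactant end of the path at B3LYP-D3(BJ)/def2-SVP in the gas phase came out 23.4 kcal/mol too low.

Where does the transition state lie? On its position: the blind forecast that the transition state would be late does not hold: judged by how far the bond changes have come, the transition state is central.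

Do the two bonds to C9 change one by one? On the sequence: the forecast that C6-C9 would change before C2-C9 along the path has the bond orders leaning in its favour: they put C6-C9 ahead, though the lead is not large enough on every measure for a firm call.

Does anything interrupt the path between its ends? On its shape: the forecast that the path would run in one stage holds: the path has a single stage.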